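`[H]/N=[C:4](/N)[N:2](C)C[N:3]=[O:8]`

Let us draw the ring in which the bonds change: N2, N3, O8 and C4, four atoms at the saddle point. The whole step, with labels, is `[H]/N=[C:4](/N)[N:2](C)C[N:3]=[O:8]>>[H]/N=[C:4](/N)[O:8][N:3]1C[N:2]1C`.

We read the reactant `[H]/N=[C:4](/N)[N:2](C)C[N:3]=[O:8]` from left to right. C4 is the amidine carbon, and it bears an imine nitrogen, an amino group and N2. N2 carries a methyl group and a methylene group, and that methylene leads on to the nitroso group, N3 doubly bonded to O8. In the product `[H]/N=[C:4](/N)[O:8][N:3]1C[N:2]1C` the amidine carbon hangs on oxygen. N2, N3 and the methylene carbon now make a three-membered ring as drawn.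

What has to happen, then? N2-C4 breaks. C4-O8 forms, so the amidine carbon passes from nitrogen to oxygen. N2-N3 forms, and that closes the small ring. N3-O8 drops to a single bond.

Now we need an energy, and a convention comes along with it: the level is B3LYP-D3(BJ)/def2-SVP in the gas phase and the energies are given in electronic energy, unless something else is named; a barrier is counted from the minimum at the reactant end of the path. How high is the pass for this migration? With the geometry's own level, we get a barrier of 69.9 kcal/mol in electronic energy above the minimum at the reactant end of the path at B3LYP-D3(BJ)/def2-SVP in the gas phase. And where does the product lie? The same level returns a reaction energy of 20.5 kcal/mol in electronic energy between the minima at the two ends of the path at B3LYP-D3(BJ)/def2-SVP in the gas phase.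

The saddle point and the minima on both sides stay as optimised, and the other levels are single points on them. What does the number become when we change the level?

We begin by taking the dispersion term away, which leaves a barrier of 70.1 kcal/mol in electronic energy above the minimum at the reactant end of the path at B3LYP/def2-SVP//B3LYP-D3(BJ)/def2-SVP in the gas phase. For the step as a whole this level yields a reaction energy of 18.1 kcal/mol in electronic energy between the minima at the two ends of the path at B3LYP/def2-SVP//B3LYP-D3(BJ)/def2-SVP in the gas phase. As for the correction itself, at B3LYP-D3(BJ)/def2-SVP, in electronic energy, the D3(BJ) dispersion term moves the barrier, counted from the minimum at the reactant end of the path, by 0.2 kcal/mol, which counts as about the same.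

Next on the board is a barrier of 67.1 kcal/mol in electronic energy above the minimum at the reactant end of the path at M06-2X/def2-TZVP//B3LYP-D3(BJ)/def2-SVP in the gas phase, and beside it we write a reaction energy of 14.1 kcal/mol in electronic energy between the minima at the two ends of the path at M06-2X/def2-TZVP//B3LYP-D3(BJ)/def2-SVP in the gas phase. For the shift, set against B3LYP-D3(BJ)/def2-SVP, M06-2X/def2-TZVP//B3LYP-D3(BJ)/def2-SVP lowers the barrier, counted from the minimum at the reactant end of the path, by 2.8 kcal/mol, both in electronic energy in the gas phase.

The remaining level supplies a barrier of 67.4 kcal/mol in electronic energy above the minimum at the reactant end of the path at ωB97M-V/def2-TZVP//B3LYP-D3(BJ)/def2-SVP in the gas phase, along with a reaction energy of 16.3 kcal/mol in electronic energy between the minima at the two ends of the path at ωB97M-V/def2-TZVP//B3LYP-D3(BJ)/def2-SVP in the gas phase. Here, set against B3LYP-D3(BJ)/def2-SVP, ωB97M-V/def2-TZVP//B3LYP-D3(BJ)/def2-SVP lowers the barrier, counted from the minimum at the reactant end of the path, by 2.5 kcal/mol, both in electronic energy in the gas phase.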